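What could the forecaster see? The two reactants, `C[NH:1][C:8]#N` and `C/[CH:6]=[CH:9]\N`, the product `C[CH:6]([C:8]#N)[CH:9](N)[NH:1]C`, and which bonds change. What could it see of the calculation? Nothing. I keep that line sharp and go through the structures myself.

I read the bonds. In the reactants N1 is bonded to C8, and C8 carries the cyano nitrogen. C6 and C9 share the double bond of the second reactant. C6 bears a methyl group, C9 an amino group. In the product C8 is bonded to C6 and N1 is bonded to C9. So C8-C6 forms. N1-C9 forms. N1-C8 breaks. The drawn double bond C9-C6 drops to a single bond. The four reacting atoms N1, C8, C6 and C9 make a ring of four at the transition state. That much is given. I commit to it.

Now the forecaster's reasoning. The forecaster reasoned that the amino nitrogen pushes electron density onto C6, so that C6 should attack C8. It expected the carbon-carbon bond to be the more developed one and the cleavage of N1-C8 to be less so. The forecaster thought that N1-C8 is a strong bond, stiffened by the nitrogen lone pair leaning into the cyano group. It reasoned that this bond would have to stretch inside a tight ring of four, so the barrier should be high. The forecaster argued that the polarised partners should keep the barrier below that of an unpolarised exchange. The forecaster judged that the bonds traded are of like total strength, so the transition state should be central. For the lengths it expected a long forming C8-C6 contact and a clearly stretched N1-C8.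

Now the geometry. At the saddle point the calculation gives C8-C6 at 1.60 Å and N1-C9 at 2.14 Å and N1-C8 at 1.55 Å at the transition state. I want bond orders next, and a word on terms comes with them: by bond order is meant the Wiberg bond order in the IAO basis, by charge the IAO charge, at B3LYP-D3(BJ)/def2-SVP on the data set's geometries. The calculation gives a bond order of 0.79 for C8-C6 at the transition state and a bond order of 0.79 for N1-C8. For the other new bond it gives a bond order of 0.37 for N1-C9, and for the former double bond a bond order of 1.06 for C9-C6. On how far each has come: C8-C6 has made 76% of its change in bond order, and N1-C8 has made 35% of its change in bond order. For the nitrogen's new bond, N1-C9 has made 37% of its change in bond order. Over the set, the three forming and breaking bonds have made 49% of their change in bond order on average.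

Now I need energies. The convention comes before them: what follows is electronic energy at B3LYP-D3/TZVP in the gas phase wherever nothing else is named, with each barrier counted from the separate reactants, each as the data set optimised it on its own. Bond orders and charges are ours, at B3LYP-D3(BJ)/def2-SVP on the geometries of the RGD1 data set; the energies are that set's own, at B3LYP-D3/TZVP; the set assigned the saddle point to this reaction with a trained classifier, and it reports no path followed from it at a DFT level. The calculation gives a 40.7 kcal/mol barrier in electronic energy at B3LYP-D3/TZVP in the gas phase (above the separate reactants, each as the data set optimised it on its own). For the two sides it gives a reaction energy of -19.1 kcal/mol in electronic energy at B3LYP-D3/TZVP in the gas phase (between the molecules of the two sides, each as the data set optimised it on its own). At this level the calculation puts the reaction further downhill than the forecaster's guess of like total bond strength implied. For the way back it gives a reverse barrier in electronic energy at B3LYP-D3/TZVP in the gas phase (above the product as the data set optimised it on its own) that comes to 59.8 kcal/mol.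

Item by item, then. On the barrier: the blind forecast of 43.0 kcal/mol for the barrier in electronic energy at B3LYP-D3/TZVP in the gas phase (above the separate reactants, each as the data set optimised it on its own) lies 2.3 kcal/mol over the calculated value. On the forming carbon-carbon bond: the blind forecast of 2.05 Å for C8-C6 at the transition state is 0.45 Å longer than the calculated value. On the breaking bond: the forecast of 1.85 Å for N1-C8 is 0.30 Å longer than the calculated value. On the position of the saddle point: the blind forecast that the transition state would be central holds: the saddle point is central.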